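`CC(C)(C)[C@:3]1(C)[CH:9]=[CH:7][O:6]1`

O6-C3 breaks. O6-C7 rises to a double bond, C9-C3 rises to a double bond, and C7-C9 drops to a single bond. The ring of `CC(C)(C)[C@:3]1(C)[CH:9]=[CH:7][O:6]1` has four atoms and opens to `C/[C:3](=[CH:9]\[CH:7]=[O:6])C(C)(C)C`. That is the tert-butyl member, with a tert-butyl group and a methyl group on C3. The ethoxy member, `CCO[C@:3]1(C)[CH:9]=[CH:7][O:6]1`, opens to `CCO/[C:3](C)=[CH:9]/[CH:7]=[O:6]`, and the one difference is the ethoxy group in place of the tert-butyl group. The group that varies is attached directly to C3, an atom that loses its bond to O6.

Three things have to be known before anything is said about that group. What does the exchange do to the barrier? What does each saddle point look like? Where does each step end?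

Any answer needs a stated convention: what follows is electronic energy at ωB97M-V/def2-TZVP on geometries from B3LYP-D3(BJ)/def2-SVP in the gas phase wherever nothing else is named, with each barrier counted from the reactant at its lowest located minimum. In the calculation, going from the tert-butyl member to the ethoxy member lowers the barrier in electronic energy above the reactant at its lowest located minimum at ωB97M-V/def2-TZVP//B3LYP-D3(BJ)/def2-SVP in the gas phase by 15.3 kcal/mol, from 27.5 kcal/mol to 12.2 kcal/mol. Is that figure tied to one method? The method behind the geometries has its own figures, and by them the barrier in electronic energy above the reactant at its lowest located minimum at B3LYP-D3(BJ)/def2-SVP in the gas phase for the tert-butyl member, 23.9 kcal/mol, is higher than that for the ethoxy member, 8.9 kcal/mol.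

Now the saddle points themselves. Charges are IAO charges and bond orders are Wiberg bond orders in the IAO basis, at B3LYP-D3(BJ)/def2-SVP. The exchange was made on C3, and C3 is one end of the bond that breaks. How long is O6-C3 at each saddle point? The optimised structures have it that O6-C3 at the transition state of the tert-butyl member, 2.10 Å, and that bond at the transition state of the ethoxy member, 2.11 Å, are about the same. Where along the path does each saddle point stand? In these structures, the transition state of the tert-butyl member is central, while the transition state of the ethoxy member is late. And where does each step end? By the calculation, the reaction energy in electronic energy between the separate, relaxed molecules of the two sides at ωB97M-V/def2-TZVP//B3LYP-D3(BJ)/def2-SVP in the gas phase for the tert-butyl member, -21.0 kcal/mol, is higher than that for the ethoxy member, -26.1 kcal/mol.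

That leaves the charge at the two ends of the breaking bond. What sits on C3, the atom with the varied group? In the optimised saddle points, the charge on C3 at the transition state of the ethoxy member, 0.42 e, is more positive than that at the transition state of the tert-butyl member, 0.27 e. And at the other end, on O6? There, by the same calculation, the charge on O6 at the transition state of the ethoxy member, -0.52 e, is more negative than that at the transition state of the tert-butyl member, -0.48 e. Does the charge on O6 go along with the barrier in this pair?

In this pair the lower barrier in electronic energy above the reactant at its lowest located minimum at ωB97M-V/def2-TZVP//B3LYP-D3(BJ)/def2-SVP in the gas phase goes with the more negative charge on O6 at the transition state.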